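In `N#CC[N:5]=[N+:2]=[N-:7].c1cncc(C[C:4]#[CH:9])c1>>N#CC[n:5]1[n:2][n:7][c:4](Cc2cccnc2)[cH:9]1`, a methylene separates the cyano group from N5, the azide nitrogen that carries the substituent, and N7 is the free end of the azide. On the alkyne, C9 is the terminal carbon with its hydrogen, and C4 bears a methylene linked to the pyridine ring. The bonds that form are N5-C9 and N7-C4. The product holds a five-membered ring of three nitrogen and two carbon atoms. As drawn, from left to right, this step is a 1,3-dipolar cycloaddition of an azide to an alkyne.

The forecaster expected the cyano group to withdraw electron density from the azide by induction alone. It reasoned that the pyridylmethyl group would be nearly neutral toward the triple bond. With neither partner strongly polarized, the frontier orbital gaps should stay large. The barrier should then be that of an uncatalyzed pair of alkyl azide and terminal alkyne. The forecaster reasoned that trading a carbon-carbon pi bond and a nitrogen-nitrogen pi bond for two new sigma bonds and the new ring would be strongly exothermic. It thought that the substituents would change this little.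

Unless something else is named, barriers are counted from the separated molecules and given in electronic energy, in the gas phase, at ωB97M-V/def2-TZVP//B3LYP-D3(BJ)/def2-SVP. The calculation gives a barrier of 19.4 kcal/mol in electronic energy above the separated molecules at ωB97M-V/def2-TZVP//B3LYP-D3(BJ)/def2-SVP in the gas phase. The blind forecast of 25.0 kcal/mol for the barrier in electronic energy above the separated molecules at ωB97M-V/def2-TZVP//B3LYP-D3(BJ)/def2-SVP in the gas phase came out 5.6 kcal/mol too high.

Zero-point energy is the first term to enter, with a barrier of 20.0 kcal/mol in electronic energy with zero-point energy above the separated molecules at ωB97M-V/def2-TZVP//B3LYP-D3(BJ)/def2-SVP in the gas phase. Enthalpy comes next, with a barrier of 19.7 kcal/mol in enthalpy above the separated molecules at ωB97M-V/def2-TZVP//B3LYP-D3(BJ)/def2-SVP in the gas phase. Free energy then brings a barrier of 31.4 kcal/mol in free energy (harmonic, 1 atm) above the separated molecules at ωB97M-V/def2-TZVP//B3LYP-D3(BJ)/def2-SVP in the gas phase.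

The treatment of low modes after Grimme places the entropy of each vibration between that of a harmonic oscillator and that of a free rotor, the closer to the rotor the softer the vibration, while zero-point energy and enthalpy stay harmonic. Applied to this saddle point, that treatment gives a barrier of 33.0 kcal/mol in free energy (low modes after Grimme, 1 atm) above the separated molecules at ωB97M-V/def2-TZVP//B3LYP-D3(BJ)/def2-SVP in the gas phase. The standard state is the remaining choice, with a barrier of 29.5 kcal/mol in free energy (harmonic, 1 M) above the separated molecules at ωB97M-V/def2-TZVP//B3LYP-D3(BJ)/def2-SVP in the gas phase and a barrier of 31.1 kcal/mol in free energy (low modes after Grimme, 1 M) above the separated molecules at ωB97M-V/def2-TZVP//B3LYP-D3(BJ)/def2-SVP in the gas phase.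

The level of theory is a separate question, asked on unchanged geometries. With the saddle point and the minima on both sides kept as optimised at B3LYP-D3(BJ)/def2-SVP, the barrier in electronic energy above the separated molecules in the gas phase comes to 13.6 kcal/mol at B3LYP-D3(BJ)/def2-SVP, 17.5 kcal/mol at B3LYP/6-31G(d), 12.3 kcal/mol at B3LYP-D3(BJ)/6-31G(d) and 19.4 kcal/mol at ωB97M-V/def2-TZVP. With B3LYP-D3(BJ)/def2-SVP as the reference, B3LYP/6-31G(d)//B3LYP-D3(BJ)/def2-SVP gives a barrier, counted from the separated molecules, that is 3.9 kcal/mol higher, in electronic energy in the gas phase. In the same comparison, with B3LYP-D3(BJ)/def2-SVP as the reference, B3LYP-D3(BJ)/6-31G(d)//B3LYP-D3(BJ)/def2-SVP gives a barrier, counted from the separated molecules, that is 1.3 kcal/mol lower, in electronic energy in the gas phase.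

The step ends in the ring of the product. The path closes with a reaction energy of -69.6 kcal/mol in electronic energy between the minima at the two ends of the path at ωB97M-V/def2-TZVP//B3LYP-D3(BJ)/def2-SVP in the gas phase. The same minima have a reaction energy of -68.2 kcal/mol in electronic energy between the minima at the two ends of the path at B3LYP-D3(BJ)/def2-SVP in the gas phase. The separate molecules have a reaction energy of -74.4 kcal/mol in electronic energy between the separate, relaxed molecules of the two sides at ωB97M-V/def2-TZVP//B3LYP-D3(BJ)/def2-SVP in the gas phase. The blind forecast of -60.0 kcal/mol for the reaction energy in electronic energy between the separate, relaxed molecules of the two sides at ωB97M-V/def2-TZVP//B3LYP-D3(BJ)/def2-SVP in the gas phase came out 14.4 kcal/mol too high.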